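`C/[N:2]=[N+:9](\C)[N-:4]C1CC1.C1C[CH:8]=[CH:1]O1`

The ring in which the bonds change has five atoms, N2, N9, N4, C8 and C1, and the reaction as drawn carries their labels: `C/[N:2]=[N+:9](\C)[N-:4]C1CC1.C1C[CH:8]=[CH:1]O1>>C[N:2]1[N:9](C)[N:4](C2CC2)[C@@H:8]2CCO[C@H:1]12`. As drawn, from left to right, this step is a 1,3-dipolar cycloaddition of an azimine to an alkene.

What are the two molecules on the left? One is `C/[N:2]=[N+:9](\C)[N-:4]C1CC1`, a chain of three nitrogen atoms with a double bond between N2 and N9. The positive formal charge stands on N9 and the negative one on N4. A methyl group sits on N2, a second methyl group on N9, and a cyclopropyl group on N4. The other molecule is `C1C[CH:8]=[CH:1]O1`, a five-membered ring with one oxygen atom and a carbon-carbon double bond between C1 and C8. C1 is the alkene carbon joined to the ring oxygen, and C8 is the one joined to a ring methylene group.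

What stands on the right? There is one molecule, `C[N:2]1[N:9](C)[N:4](C2CC2)[C@@H:8]2CCO[C@H:1]12`, with two five-membered rings that share the bond between C1 and C8. One ring holds the three nitrogen atoms, the other the oxygen atom, and no formal charge is drawn on any atom.

Which bonds are new, and which are gone? Two bonds form, N2-C1 and N4-C8. N2-N9 drops to a single bond, and C1-C8 drops to a single bond. C1 and C8 each carry one hydrogen atom and a drawn configuration in the product.

Throughout this class two molecules become one; everything here is at B3LYP-D3(BJ)/def2-SVP in the gas phase, the geometries and harmonic frequencies too; the two reaction energies told here are taken between the separate, relaxed molecules of the two sides, as the product side's energy less the reactant side's. For this step the calculation gives a reaction energy of -37.8 kcal/mol in electronic energy and of -33.6 kcal/mol with zero-point energy: its correction is +4.2 kcal/mol. Joining two molecules into one turns part of their free motion into vibrations; each vibration holds zero-point energy even at absolute zero, and the product side carries more of that energy. Class aside, over 22,029 computed steps in which two molecules become one, none larger than 28 non-hydrogen atoms, the middle one of the corrections is +4.5 kcal/mol; four in five stay between +3.4 kcal/mol and +5.6 kcal/mol; for a step whose class is not counted, that gives: electronic reaction energy plus 4.5 kcal/mol, margin 1.1 kcal/mol. That count is mostly of cycloadditions, though, and a whole class of any kind can lie outside its margin. Narrowed to this class (232 counted steps) the median correction is +4.6 kcal/mol and four in five fall between +4.2 kcal/mol and +5.1 kcal/mol; this step's own correction lies at the lower end of that range. The reaction energy with zero-point energy of a further step of this class is estimated by its electronic reaction energy plus 4.6 kcal/mol, the margin being 0.5 kcal/mol, as far as that range reaches from the median; what the margin covers is the correction's spread, not the error of a reaction energy. For this step the coarser estimate is -33.3 kcal/mol, the computed value -33.6 kcal/mol: 0.3 kcal/mol away, inside the coarser rule's margin of 1.1 kcal/mol. By the class's rule the estimate is -37.8 kcal/mol plus 4.6 kcal/mol, or -33.2 kcal/mol: a gap of 0.4 kcal/mol to the computed -33.6 kcal/mol, inside that rule's margin of 0.5 kcal/mol; of the two the rule by the count of molecules lands nearer.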